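How far is the barrier of this ring closure corrected between its two kinds of energy?

The bonds to make and break can be read from the labels of this reaction: `C[C:4]#[N+:9][N-:1]/[C:3](C)=[N:6]/c1ccccc1>>C[c:4]1[n:9][n:1][c:3](C)[n:6]1-c1ccccc1`. The step drawn here, read from left to right, is a ring closure of an N-imidoyl nitrile imine to a 4H-1,2,4-triazole.

One new bond has to be made, C4-N6, and none is drawn as breaking. The reactant is an open chain of five labelled atoms: C4, N9, N1, C3 and N6. C4 carries a methyl group and is triply bonded to N9, which bears a formal positive charge. N9 is joined to N1, which bears a formal negative charge. N1 is singly bonded to C3, and C3 carries the second methyl group and a double bond to N6. N6 carries the phenyl group. C4 and N6 are the two ends of the chain, so joining them closes a ring. In the same step, and in a Kekulé drawing of the product, C4-N9 drops from a triple bond to a double bond, N1-C3 rises to a double bond, and C3-N6 drops to a single bond. The new ring is neutral and five-membered: the formal charges on N9 and N1 are gone, C4 now bears N6, and N6 now bears C4, C3 and the phenyl group.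

B3LYP-D3(BJ)/def2-SVP for energies, geometries and harmonic frequencies alike, an ideal gas at 298.15 K and 1 atm; in this class one molecule passes through the saddle point, and barriers count from the reactant at its lowest located minimum. Zero-point energy, thermal enthalpy and entropy all change on the way up; the first two changes, and minus the temperature times the third, make the electronic barrier a free energy of activation. This step's barrier: 5.0 kcal/mol in electronic energy, 5.5 kcal/mol in free energy; the correction is +0.5 kcal/mol. A lone molecule gives up neither its translation nor much of its rotation on the way up, so the entropy term stays small: +1.5 kcal/mol. Counted over 33 of the class's steps, the correction has a median of +0.7 kcal/mol; the middle four fifths reach from +0.4 kcal/mol to +1.2 kcal/mol; the step told here lies inside that range. With 0.7 kcal/mol added, the electronic barrier met the barrier in free energy within 0.5 kcal/mol in at least four of five counted steps; the same serves for a further step of the class. This step's own sum, 5.7 kcal/mol, misses the computed 5.5 kcal/mol by 0.2 kcal/mol: inside the margin.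

How often such an estimate holds was counted on some computed cases of the class; for further cases it may hold less often.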